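`[N-:8]=[N+:5]=[O:9].C/[CH:7]=[CH:1]/CC#N>>C[C@@H:7]1[O:9][N:5]=[N:8][C@H:1]1CC#N`

`[N-:8]=[N+:5]=[O:9].CCC(=O)/[CH:1]=[CH:7]/C>>CCC(=O)[C@H:1]1[N:8]=[N:5][O:9][C@@H:7]1C`

The pair shown is made of two reactions of a single class: each time, from left to right as drawn, a 1,3-dipolar cycloaddition of nitrous oxide to an alkene.

One group is swapped between the two drawings: the cyanomethyl member has a cyanomethyl group on C1 where the propanoyl member has a propanoyl group. On the left-hand side of each reaction stand two separate molecules: nitrous oxide, with its chain N8, N5, O9, and an alkene with its double bond C7-C1. On the right-hand side stands one molecule, a ring of five atoms, running C1, C7, O9, N5, N8 and back to C1. I read the same bond changes off both reactions. The right-hand side has two bonds that the left-hand side lacks: O9-C7 forms, and N8-C1 forms. The O9-N5 bond drops to a single bond, and so does C7-C1. The plus and minus charges drawn on N5 and N8 are gone in the ring. The swapped group sits directly on C1, an atom whose bonds change: an alkene carbon on the left, and on the right the ring carbon bonded to N8 and C7. In the cyanomethyl member a methylene carbon touches C1, and the cyano group is attached to that carbon. In the propanoyl member the carbonyl carbon touches C1, and it carries the oxygen and the ethyl group.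

Reaction energies are ranked with their signs, the more negative being the lower, and not ranked at 1.0 kcal/mol or less apart; structures are not part of the comparison: reactants and products are those optimised at B3LYP-D3(BJ)/def2-SVP for both levels; what is compared throughout is the electronic reaction energy in the gas phase; a reaction energy is, for both members, the difference between the separate, relaxed molecules of the two sides, left-hand side subtracted from right-hand side. The cyanomethyl member has a reaction energy of -8.0 kcal/mol at B3LYP-D3(BJ)/def2-SVP, the propanoyl member one of -5.4 kcal/mol: a difference of 2.6 kcal/mol, and the cyanomethyl member lies lower. At B3LYP-D3(BJ)/def2-TZVP the reaction energy of the cyanomethyl member is -4.5 kcal/mol and that of the propanoyl member -1.5 kcal/mol; the difference comes to 3.0 kcal/mol, and the lower value belongs to the cyanomethyl member. The difference, the propanoyl member's reaction energy less the cyanomethyl member's, is what a formal exchange would cost or give: the propanoyl member's reaction forwards together with the cyanomethyl member's backwards. Putting B3LYP-D3(BJ)/def2-TZVP in place of B3LYP-D3(BJ)/def2-SVP shifts the cyanomethyl member's reaction energy by +3.5 kcal/mol and the propanoyl member's by +3.9 kcal/mol: the difference goes from +2.6 kcal/mol to +3.0 kcal/mol, a change of 0.4 kcal/mol. The count for this class covers 245 pairs built from 216 reactions: the median shift of a reaction energy is 3.9 kcal/mol in size, the median change of a difference 0.4 kcal/mol; eight in ten differences change by 0.8 kcal/mol or less; for the 179 pairs that can be ranked at B3LYP-D3(BJ)/def2-SVP, the ranking at B3LYP-D3(BJ)/def2-TZVP is the same in 162, reversed in none and too close to call in 17; this pair is one of the pairs counted for the class. If a further pair from the class is to be judged, no correction is applied: the difference at B3LYP-D3(BJ)/def2-SVP is taken over at B3LYP-D3(BJ)/def2-TZVP, and eight times out of ten that misses by 0.8 kcal/mol or less; in 162 of the 179 ranked pairs the lower member stays the same; one reaction energy alone shifts by 3.9 kcal/mol in the median, at least double the 0.4 kcal/mol of a difference; agreement between the two settings is counted; the accuracy of either level is a separate matter. This pair's own difference changes by 0.4 kcal/mol between the two settings, within the rule's 0.8 kcal/mol; the ranking is the same both times: the cyanomethyl member lies lower at B3LYP-D3(BJ)/def2-SVP and at B3LYP-D3(BJ)/def2-TZVP.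

How often such an estimate holds was counted on some computed cases of the class; for further cases it may hold less often.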